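Start with what sits on the reacting atoms in `Fc1c(F)c(F)c(/[CH:4]=[CH:7]\[CH2:2][O:3][C:9]#[N:1])c(F)c1F>>Fc1c(F)c(F)c([C@H:4]([N:1]=[C:9]=[O:3])[CH:7]=[CH2:2])c(F)c1F`. On the left, C4 carries the pentafluorophenyl ring and is doubly bonded to C7. C7 is joined to the methylene carbon C2, and C2 holds O3. O3 bears the cyano group, whose carbon C9 is triple-bonded to N1. On the right, you find C4 holding the ring, a hydrogen and N1 of an isocyanate group, while C7 and C2 now form a vinyl group with a methylene end.

Which bonds must change? N1-C4 forms and O3-C2 breaks. Reading both sides, you also see that C7-C4 drops to a single bond and C2-C7 rises to a double bond. Within the cyano group, N1-C9 drops to a double bond and C9-O3 rises to a double bond.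

The step drawn here, read from left to right, is a [3,3]-sigmatropic rearrangement of an allylic cyanate or thiocyanate to an isocyanate or isothiocyanate.

What might you expect from the structures alone? The forecaster pictured N1, C9, O3, C2, C7 and C4 in one cyclic arrangement, and it reasoned that the path would run in one stage. The forecaster judged the isocyanate to be much the more stable of the two, so the step should run strongly downhill and the transition state should be early. The forecaster argued that a good leaving group on oxygen and an allyl fragment able to carry positive charge would let O3-C2 change before N1-C4. The forecaster judged shifts of this kind to be facile, and it inferred a definite figure for the barrier from that.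

Now follow the path. Unless something else is named, barriers are counted from the minimum at the reactant end of the path and given in electronic energy, in the gas phase, at B3LYP-D3(BJ)/def2-SVP. By bond order is meant the Wiberg bond order in the IAO basis.

Look at N1-C4 and O3-C2 on the climb: once 24% of the stretch of the path in which the bonds change lies behind, the electronic energy at B3LYP-D3(BJ)/def2-SVP in the gas phase has come to 15.8 kcal/mol above the minimum at the reactant end of the path; N1-C4 measures 2.55 Å (bond order 0.12), O3-C2 measures 1.99 Å (0.39).

Where does the transition state lie? 31% of the stretch of the path in which the bonds change lies before the transition state. The blind forecast that the transition state would be early does not hold: judged by how far the bond changes have come at the transition state, 41% on average (under 40% early, over 60% late), the transition state is central; the per cent of the stretch says where it lies on the way, which is another measure.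

How high does it stand? The calculation gives a barrier of 22.5 kcal/mol in electronic energy above the minimum at the reactant end of the path at ωB97M-V/def2-TZVP//B3LYP-D3(BJ)/def2-SVP in the gas phase. Next to it stands a barrier of 16.2 kcal/mol in electronic energy above the minimum at the reactant end of the path at B3LYP-D3(BJ)/def2-SVP in the gas phase. The blind forecast of 24.0 kcal/mol for the barrier in electronic energy above the minimum at the reactant end of the path at B3LYP-D3(BJ)/def2-SVP in the gas phase came out 7.8 kcal/mol too high.

Do the two bonds change together or one after the other? The blind forecast that O3-C2 would change before N1-C4 along the path holds: along the path O3-C2 changes before N1-C4. O3-C2 is half changed at 22% of the stretch of the path in which the bonds change, and N1-C4 is half changed at 61% of that stretch.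

How many stages does the path have? The blind forecast that the path would run in one stage holds: the path has a single stage.

Then take N1-C4 and O3-C2 once more: once 76% of the stretch of the path in which the bonds change lies behind, the electronic energy at B3LYP-D3(BJ)/def2-SVP in the gas phase has come to 0.2 kcal/mol below the minimum at the reactant end of the path; N1-C4 measures 1.72 Å (bond order 0.72), O3-C2 measures 2.63 Å (0.03). From the point at 76% of that stretch the energy has 27.4 kcal/mol yet to fall to the minimum at the product end of the path. The step comes with a -27.6 kcal/mol reaction energy in electronic energy between the minima at the two ends of the path at B3LYP-D3(BJ)/def2-SVP in the gas phase.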